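In `C[C:1]1([CH3:4])N[CH:8]1[C:6](O)=[CH2:5]>>C[C:1](N/[CH:8]=[C:6](\O)[CH3:5])=[CH2:4]`, which bonds have to be made and broken, and how far does the barrier of this step depend on the kind of calculation?

A class here gathers steps in which the same bonds change; in this step a carbon-hydrogen bond forms, a carbon-carbon bond breaks, a carbon-hydrogen bond breaks, two carbon-carbon single bonds become double bonds and a carbon-carbon double bond becomes a single bond; its fellow members are steps that start from one molecule, from two public data sets, recomputed here. The sorting looks at the changing bonds and at which of them share an atom, at nothing beyond in the molecule; the members hold up to 10 non-hydrogen atoms.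

Start with the bonds that have to be made and broken: C5-H4 forms, while C4-H4 and C1-C8 break. The reactant holds a three-membered ring of C1, C8 and a nitrogen that bears one hydrogen. C1 carries two methyl groups, and C4 is the carbon of one of them, with H4 among its three hydrogens. C8 carries one hydrogen and the enol carbon C6, which bears a hydroxyl group and a double bond to the methylene end C5. At the saddle point the reacting atoms H4, C4, C1, C8, C6 and C5 form a ring of six atoms. Three further bonds change their order: C1-C4 rises to a double bond, C6-C8 rises to a double bond, and C5-C6 drops to a single bond. The product is an open chain with the nitrogen between the two new double bonds, C4 now a methylene end on C1 and C5 now a methyl group on C6.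

Gas phase, electronic energies, barriers from the minimum at the reactant end of the path; the geometries come from B3LYP-D3(BJ)/def2-SVP. The barrier of this step: 58.0 kcal/mol at M06-2X/def2-TZVP; 58.1 kcal/mol at ωB97M-V/def2-TZVP; the move, +0.1 kcal/mol. In its class, 50 steps computed alike, the same change comes to +1.3 kcal/mol in the median and to between -0.1 kcal/mol and +2.0 kcal/mol in eight of ten: this step lies inside that span. The class's median move, +1.3 kcal/mol, is smaller than the allowance, so it is the allowance that counts; take the barrier at M06-2X/def2-TZVP of a next step computed alike and add the median of its class; the barrier at ωB97M-V/def2-TZVP should lie within 1.4 kcal/mol of that: it held in eight of ten or more of these steps. Taken as it is, this step's barrier at M06-2X/def2-TZVP misses the one at ωB97M-V/def2-TZVP by 0.1 kcal/mol; adding the median gives 59.3 kcal/mol and leaves 1.2 kcal/mol: within the allowance; for this one step adding the median widens the miss. The 50 steps counted include this step.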